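What does this step take, `C[C@@H:7]([OH:9])[C@@H:6](O)[CH:1]=[O:5]>>C[CH:7]=[O:9].O/[CH:6]=[CH:1]\[OH:5]`, and how high is its barrier?

O5-H9 has to be made, and O9-H9 and C7-C6 have to be broken. In this step a hydrogen-oxygen bond forms, a carbon-carbon bond breaks, a hydrogen-oxygen bond breaks, a carbon-carbon single bond becomes a double bond, a carbon-oxygen single bond becomes a double bond and a carbon-oxygen double bond becomes a single bond; the steps of its class, steps that start from one molecule, taken from two public data sets and computed anew, all share this pattern of bonds between the same elements. In the steps of one class the same bonds change and the same ones share an atom; the members have at most 10 non-hydrogen atoms.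

Start with the one molecule on the left, a chain of four carbons with an aldehyde group at one end. In that group, C1 carries a hydrogen and the double bond to O5. Its neighbour C6 carries a hydroxyl group and a hydrogen. The next carbon, C7, carries a hydrogen, a methyl group and the hydroxyl group made up of O9 and H9, the one hydrogen that changes partners. At the saddle point the reacting atoms form a ring of six atoms. C7-C6 is the central bond of the chain, and its loss leaves two fragments of two carbons each. In one fragment, C7-O9 rises to a double bond: this product is acetaldehyde, with the methyl group and a hydrogen on C7. In the other, C6-C1 rises to a double bond and C1-O5 drops to a single bond: this product is an enediol, with a hydrogen and a hydroxyl group on each of C6 and C1, the hydroxyl group on C1 being new and holding H9.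

In this class one molecule passes through the saddle point; level, geometries and harmonic frequencies: B3LYP-D3(BJ)/def2-SVP, gas phase; both barriers count from the minimum at the reactant end of the path. To the electronic barrier is added the change in zero-point energy, the energy that a molecule's vibrations keep even at absolute zero. -4.1 kcal/mol: that is the correction of this step, whose barrier is 29.6 kcal/mol in electronic energy and 25.5 kcal/mol with zero-point energy. 31 steps of the class are counted: their median correction is -3.7 kcal/mol, and four of five run from -4.4 kcal/mol to -2.2 kcal/mol; this step's correction lies inside that range. Taking 3.7 kcal/mol off the electronic barrier of each of these steps gave the one with zero-point energy to within 1.5 kcal/mol in at least four cases in five: the margin to keep. 29.6 kcal/mol less 3.7 kcal/mol leaves 25.9 kcal/mol; computed: 25.5 kcal/mol; the gap, 0.4 kcal/mol, lies inside the margin.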